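We put the reaction on the board as drawn: `O=[N+]([O-])[c:13]1[cH:2][cH:3][c:6]([O:12][CH2:9][CH:10]=[CH2:4])[cH:8][cH:7]1>>O=[N+]([O-])[C:13]1=[CH:2][C@@H:3]([CH2:4][CH:10]=[CH2:9])[C:6](=[O:12])[CH:8]=[CH:7]1`. Of the ether oxygen and the carbons of the allyl group, which atom's charge changes most on the way to the transition state?

We have an allyl ether of a benzene ring that carries a nitro group opposite the oxygen, and it becomes a cyclohexadienone with the allyl group on the ring carbon next to the carbonyl. C3-C4 forms and O12-C9 breaks, in a chair of six atoms.

Reactant end of the path, transition state, product end: in that order, the labelled atoms' IAO charges, at B3LYP-D3(BJ)/def2-SVP, in e: C3 -0.17, -0.16, -0.16; C6 0.23, 0.28, 0.35; O12 -0.32, -0.44, -0.40; C9 -0.04, -0.14, -0.28; C10 -0.14, -0.16, -0.11; C4 -0.28, -0.19, -0.22; C2 -0.12, -0.11, -0.07; C13 0.01, 0.01, 0.01; C7 -0.11, -0.13, -0.12; C8 -0.20, -0.18, -0.18.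

O12 is the ether oxygen, held between the ring carbon C6 and the allyl methylene C9, and in the calculation among the labelled atoms O12 has become more negative by 0.12 e on the way to the transition state, more than any other. By the transition state about half of the shift in charge on the labelled atoms has taken place.

The Wiberg bond orders (IAO basis, at B3LYP-D3(BJ)/def2-SVP) of the bonds that change, again at the reactant end of the path, the transition state and the product end: C3-C4 0.00, 0.36, 0.93; O12-C9 0.93, 0.26, 0.00; C6-O12 1.09, 1.48, 1.81; C9-C10 1.02, 1.53, 1.96; C3-C6 1.33, 1.16, 0.95; C10-C4 1.97, 1.42, 1.03; C3-C2 1.49, 1.28, 1.04; C2-C13 1.35, 1.50, 1.72; C7-C8 1.45, 1.62, 1.75.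

O12-C9 is the bond from the ether oxygen to the allyl methylene; C3-C4 joins the ring carbon beside C6 to the terminal alkene carbon of the allyl group. For these two we read that among the bonds that form or break the one furthest along at the transition state is O12-C9, which breaks, at 72% of its change in bond order; the one least far along is C3-C4, which forms, at 39%. In the mode that belongs to the single imaginary frequency of 355i cm-1 at the transition state, C3-C4 has the largest share of the stretching of the two forming and breaking bonds: 53%.

Two of the changing bonds end at O12, the one to the allyl methylene and the one to the ring, which is drawn as the carbonyl in the dienone. Reactant end of the path, transition state, product end: in that order, the sum of the Wiberg orders of the changing bonds that end at one atom: O12 (O12-C9 and C6-O12): 2.02, 1.74, 1.81, the transition state's neither the lowest nor the highest of the three by as much as 0.10.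

For the passage of the allyl group from oxygen to the ring carbon, the computed path has a 41.4 kcal/mol barrier in electronic energy above the reactant at its lowest located minimum at ωB97M-V/def2-TZVP//B3LYP-D3(BJ)/def2-SVP in the gas phase.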